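`CC[C@:1]1(C)[CH2:7][N:6]1[N:2]=O`

Two bonds have to break: C1-N6 and C7-N6, as drawn in `CC[C@:1]1(C)[CH2:7][N:6]1[N:2]=O>>CC[C:1](C)=[CH2:7].O=[N+:2]=[N-:6]`. As drawn, from left to right, this step is a cheletropic loss of nitrous oxide from an N-nitrosoaziridine. I read the reactant now. It is `CC[C@:1]1(C)[CH2:7][N:6]1[N:2]=O`. C1, C7 and N6 make a three-membered ring. C1 carries a methyl group and an ethyl group. C7 is a methylene. N6 has three neighbours: C1, C7 and N2. N2 stands outside the ring and is double-bonded to the oxygen. C1 is a stereocentre here.

Now the other side. The drawing has two molecules there: `[CH2:7]=[C:1](C)CC` and `[N-:6]=[N+:2]=O`. In the hydrocarbon, C1 and C7 are joined by a double bond. C1 keeps its methyl group and its ethyl group. C7 keeps both its hydrogens. C1 is a stereocentre no longer. In the other molecule, a chain runs from N6 through N2 to the oxygen. N6 has one neighbour left, N2, and carries a formal negative charge. N2 carries a formal positive charge. So C1-C7 rises to a double bond. N6-N2 gains double-bond character. Both bonds that break end at N6, so N6 leaves with N2 and the oxygen. C1 and C7 are neighbours in the ring already. N6 and N2 are neighbours already too. That settles the bookkeeping. I commit to it.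

I want numbers for this now. Bond orders are Wiberg bond orders in the IAO basis. What follows is electronic energy at B3LYP-D3(BJ)/def2-SVP in the gas phase wherever nothing else is named, with each barrier counted from the minimum at the reactant end of the path.

I look at N6 and its two ring bonds, C1-N6 and C7-N6. At 26% of the stretch of the path in which the bonds change the electronic energy at B3LYP-D3(BJ)/def2-SVP in the gas phase is 15.7 kcal/mol above the minimum at the reactant end of the path, with C1-N6 at 1.63 Å (bond order 0.76), C7-N6 at 1.48 Å (0.91).

Where does the transition state lie? The transition state comes at 52% of the stretch of the path in which the bonds change.

How high does it stand? The climb comes out as a 22.0 kcal/mol barrier in electronic energy above the minimum at the reactant end of the path at B3LYP-D3(BJ)/def2-SVP in the gas phase. The calculation also gives a 25.1 kcal/mol barrier in electronic energy above the minimum at the reactant end of the path at ωB97M-V/def2-TZVP//B3LYP-D3(BJ)/def2-SVP in the gas phase.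

How far have the bond changes come at that saddle point? Judged by how far the bond changes have come at the transition state, 38% on average (under 40% early, over 60% late), the transition state is early; the per cent of the stretch says where it lies on the way, which is another measure.

Which of the two ring bonds has come further there? C1-N6 is further along than C7-N6 at the transition state.

Do C1-N6 and C7-N6 change together or one after the other? Along the path C1-N6 changes before C7-N6.

And where does each bond reach the midpoint of its change? C1-N6 reaches half of its change at 47% of the stretch of the path in which the bonds change, and C7-N6 reaches half of its change at 71% of that stretch.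

I note the shape of the path and move on. The path runs in one stage.

Beyond the saddle point I look at C1-N6 and C7-N6 once more. At 74% of the stretch of the path in which the bonds change the electronic energy at B3LYP-D3(BJ)/def2-SVP in the gas phase is 16.4 kcal/mol above the minimum at the reactant end of the path, with C1-N6 at 2.33 Å (bond order 0.12), C7-N6 at 1.84 Å (0.42). The point at 74% of that stretch is not the path's end: its energy stands 41.7 kcal/mol above the minimum at the product end of the path. The step has a reaction energy of -25.3 kcal/mol in electronic energy between the minima at the two ends of the path at B3LYP-D3(BJ)/def2-SVP in the gas phase.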